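The bonds to be made and those to be given up are named by the atom labels of the drawn step, `C/[N+:5]([CH2-:8])=[CH:1]\C#N.CN(C)C(=O)[CH:9]=[CH2:3]>>CN(C)C(=O)[C@@H:9]1[C@H:1](C#N)[N:5](C)[CH2:8][CH2:3]1`.

The step drawn here, read from left to right, is a 1,3-dipolar cycloaddition of an azomethine ylide to an alkene.

Two bonds form: C1-C9 and C8-C3. No atom leaves either molecule, and no link between two atoms is cut outright; what is given up is one double bond in each molecule, with the atoms still joined.

The left-hand molecule, `[CH2-:8]/[N+:5](C)=[CH:1]/C#N`, is the azomethine ylide. Its three reacting atoms run C8, N5, C1. C8 is a methylene end with the formal negative charge, and N5 carries the formal positive charge and a methyl group. C1, joined to the nitrogen by the double bond, bears one hydrogen and the cyano group.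

The right-hand molecule, `[CH2:3]=[CH:9]C(=O)N(C)C`, is the alkene. C9 bears one hydrogen and the dimethylamide group, and C3 is its methylene end.

The product side holds one molecule, `CN(C)C(=O)[C@H:9]1[CH2:3][CH2:8][N:5](C)[C@H:1]1C#N`, a pyrrolidine with a five-membered ring of one nitrogen and four carbons. C9-C3 drops to a single bond. The carbon-nitrogen double bond of the ylide is drawn as a single bond in the product, and neither formal charge remains. C1 and C9 are stereocentres in the product as drawn.

The class is one in which two molecules become one; a reaction energy here is the product side's energy less the reactant side's, taken between the separate, relaxed molecules of the two sides; energies, geometries and harmonic frequencies alike come from B3LYP-D3(BJ)/def2-SVP, gas phase. This step's reaction energy is -56.5 kcal/mol in electronic energy and -51.3 kcal/mol with zero-point energy: a correction of +5.2 kcal/mol. The correction is a change in zero-point energy, the energy that every vibration keeps even at absolute zero: two molecules end as one, so free motion has turned into further vibrations, and the product side holds more zero-point energy. Class aside, over 22,029 computed steps in which two molecules become one, none larger than 28 non-hydrogen atoms, the corrections have their median at +4.5 kcal/mol; +3.4 kcal/mol to +5.6 kcal/mol holds four in five; a step of an unknown class can go by this: add 4.5 kcal/mol to its electronic reaction energy, give or take 1.1 kcal/mol. That margin comes from the classes counted, most of them cycloadditions, and holds less often outside them. In this class by itself 449 steps are counted: a median correction of +5.2 kcal/mol, with four in five from +4.6 kcal/mol to +6.3 kcal/mol; this step lies inside that range. For a further step of the class: add 5.2 kcal/mol to its electronic reaction energy to obtain the one with zero-point energy; margin 1.1 kcal/mol, that range's farthest reach from its median; the two margins come from how far the corrections scatter; the error of the level itself is in neither. On this step, by the count of molecules alone, -56.5 kcal/mol plus 4.5 kcal/mol gives -52.0 kcal/mol, 0.7 kcal/mol from the computed -51.3 kcal/mol: inside the count's margin of 1.1 kcal/mol. With the class's median, -56.5 kcal/mol plus 5.2 kcal/mol, the estimate for this step, -51.3 kcal/mol, meets the computed value to the tenth; here the class's rule comes nearer.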